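`O=[C:4]1[O:5][CH2:7][CH:9]=[CH:2][C@H:1]1C1CC1>>O=[C:4]=[O:5].C1CC1/[CH:1]=[CH:2]/[CH:9]=[CH2:7]`

`O=[C:4]1[O:5][CH2:7][CH:9]=[CH:2][C@@H:1]1c1ncco1>>O=[C:4]=[O:5].c1coc(/[CH:1]=[CH:2]/[CH:9]=[CH2:7])n1`

Taken from left to right as drawn, the one reaction is a retro-hetero-Diels-Alder loss of carbon dioxide from a 3,6-dihydro-2-pyranone to a diene and so is the other.

The single change between the two structures is the group on C1: the cyclopropyl member carries a cyclopropyl ring there, attached through one of its carbons, and the oxazol-2-yl member carries an oxazol-2-yl ring, attached through the carbon between its oxygen and nitrogen. On the left-hand side, each member is one molecule built on a six-membered ring with one ring oxygen and a carbonyl group. Going round the ring, the atoms are C1, C4, O5, C7, C9 and C2, with C4 as the carbonyl carbon and a double bond between C2 and C9. On the right-hand side stand two molecules: carbon dioxide, which holds C4 and O5, and an open-chain diene with C1, C2, C9 and C7 in a row. In both reactions the C1-C4 and C7-O5 bonds break. C1-C2 rises to a double bond, C9-C7 rises to a double bond, O5-C4 rises to a double bond, and C2-C9 drops to a single bond. On the left-hand side the group sits on C1, one end of the C1-C4 bond that breaks. On the right-hand side it sits on the same atom, now the terminal carbon of the diene and one end of the new C1-C2 double bond.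

A reaction energy is, for both members, the difference between the separate, relaxed molecules of the two sides, left-hand side subtracted from right-hand side; the four reaction energies are electronic energies, computed for the gas phase; lower means more negative or less positive, and a lower member is named only where the two differ by more than 1.0 kcal/mol; reactants and products keep the structures optimised at B3LYP-D3(BJ)/def2-SVP, at whichever level their energy is computed.

The reaction energies at B3LYP/def2-SVP are -8.2 kcal/mol (the cyclopropyl member) and -13.4 kcal/mol (the oxazol-2-yl member), so that the oxazol-2-yl member lies 5.2 kcal/mol lower.

At B3LYP-D3(BJ)/def2-SVP the reaction energy of the cyclopropyl member is -2.4 kcal/mol and that of the oxazol-2-yl member -7.3 kcal/mol: the oxazol-2-yl member is lower in reaction energy by 4.9 kcal/mol.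

The oxazol-2-yl member's reaction energy less the cyclopropyl member's equals the energy of an exchange on paper, in which the oxazol-2-yl member's reaction runs forwards and the cyclopropyl member's backwards.

The cyclopropyl member's reaction energy shifts by +5.8 kcal/mol between B3LYP/def2-SVP and B3LYP-D3(BJ)/def2-SVP; the oxazol-2-yl member's shifts by +6.1 kcal/mol; the difference reads -5.2 kcal/mol at B3LYP/def2-SVP and -4.9 kcal/mol at B3LYP-D3(BJ)/def2-SVP and so changes by 0.3 kcal/mol.

For this class the count runs over 387 pairs, which draw on 306 reactions: by size, reaction energies shift by 4.5 kcal/mol in the median and differences change by 0.4 kcal/mol; eight in ten differences change by no more than 0.9 kcal/mol; a lower member can be named at B3LYP/def2-SVP in 276 pairs: at B3LYP-D3(BJ)/def2-SVP the same member is lower in 258, the other in none, and the call is too close in 18; that count includes this pair.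

On a further pair from this class, the difference at B3LYP/def2-SVP serves as the estimate at B3LYP-D3(BJ)/def2-SVP, to within 0.9 kcal/mol eight times out of ten; of the 276 ranked pairs the ranking survives in 258; the 0.4 kcal/mol of a difference compares with 4.5 kcal/mol for a reaction energy on its own: at least double; agreement between the two settings is counted; the accuracy of either level is a separate matter.

This pair's own difference changes by 0.3 kcal/mol between the two settings, within the rule's 0.9 kcal/mol; at B3LYP/def2-SVP as at B3LYP-D3(BJ)/def2-SVP, the lower reaction energy belongs to the oxazol-2-yl member.

How often such an estimate holds was counted on some computed cases of the class; for further cases it may hold less often.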